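`C/[N:2]=[N+:5](\C)[N-:7]C(=O)C(F)(F)F.C1[CH:6]=[CH:1]1`

How far along its path does the saddle point of this step lie, and where does that place it among the steps of its own class?

Let us take it slowly, and begin with what has to change: the bonds N2-C6 and N7-C1 have to be made, in this reaction: `C/[N:2]=[N+:5](\C)[N-:7]C(=O)C(F)(F)F.C1[CH:6]=[CH:1]1>>C[N:2]1[N:5](C)[N:7](C(=O)C(F)(F)F)[C@H:1]2C[C@@H:6]12`.

As drawn, from left to right, this step is a 1,3-dipolar cycloaddition of an azimine to an alkene.

Start with the azimine, the molecule on the left. It is an open chain of three nitrogen atoms: N2, N5 and N7. N2 carries a methyl group and is joined to N5 by a double bond. N5, the middle atom of the chain, carries a second methyl group and the formal positive charge. N7 carries the formal negative charge and bears a trifluoroacetyl group: a carbonyl carbon sits directly on N7, and a trifluoromethyl group sits on that carbon. The two ends of the chain are therefore unlike, with a methyl group on one and an acyl group on the other.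

The alkene partner is cyclopropene, a ring of three carbon atoms. C1 and C6 are its two alkene carbons, each carrying one hydrogen, and the third ring atom is a methylene group joined to both. As drawn, C1 and C6 are alike.

Now read across the arrow. N2-C6 forms, and N7-C1 forms. N2-N5 drops to a single bond, and C6-C1 drops to a single bond. N5-N7 is drawn as a single bond on both sides of the arrow. No bond breaks as drawn. The formal charges on N5 and N7 are gone in the product.

The product holds a ring of five atoms, made up of N2, N5, N7, C1 and C6, and this ring shares C1 and C6 with the three-membered ring, which keeps its methylene group. Each nitrogen still carries its group: a methyl group on N2, a methyl group on N5, the trifluoroacetyl group on N7. So C1 ends up next to the acylated nitrogen, and C6 next to a methylated one.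

At the saddle point the reacting atoms form a ring of five atoms, and the arrangement is endo.

At B3LYP-D3(BJ)/def2-SVP in the gas phase: electronic energies, counted from the complex of the two partners; a bond's progress is the share made of its change in Wiberg bond order between the path's two ends.

The barrier comes to 5.1 kcal/mol, the reaction energy to -53.7 kcal/mol.

At the saddle point N2-C6 measures 2.18 Å (bond order 0.31) and N7-C1 measures 2.25 Å (bond order 0.26).

At the saddle point the two forming bonds have come 27% of their way on the mean; its class, 45 steps computed alike, has a median of 39%, with eight of ten from 35% to 41%: this step lies under the lower end of that span.

Up to a reaction energy of -26.9 kcal/mol, their median, these steps make up the more downhill half, with saddle points at a median of 38%; the other half at 40%: in this class the bonds have come less far at the saddle points of the more downhill steps; this step is of the more downhill half.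

Its class beside two others computed alike, in the order of their median reaction energies; each gives that median and the median of how far the bonds have come at the saddle points: 196 steps of the kind a retro-Diels-Alder loss of dinitrogen from the bicyclic adduct of an azine and an alkene: -35.2 kcal/mol, 39%; this step's own class, 45 steps: -26.9 kcal/mol, 39%; 210 steps of the kind an electrocyclic ring opening of a cyclobutene: -9.5 kcal/mol, 45%.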